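What does "the barrier" mean for the step `CC(C)/[CH:7]=[S+:5]/[O-:6].C1CC1[C:2]#[CH:3]>>CC(C)[C@@H:7]1[S:5][O:6][C:2](C2CC2)=[CH:3]1`?

Five atoms form the ring in which the bonds change at the transition state: C7, S5, O6, C2 and C3. The step drawn here, read from left to right, is a 1,3-dipolar cycloaddition of a sulfine (a thiocarbonyl oxide) to an alkyne. In the sulfine, C7 carries the isopropyl group, S5 has a positive formal charge and O6 a negative one. In the alkyne, C2 carries the cyclopropyl group and C3 is the terminal carbon. Two bonds form, C7-C3 and O6-C2. C7-S5 drops to a single bond. C3-C2 is drawn triple in the alkyne and double in the product, and the formal charges on S5 and O6 are gone from the product. How high does the saddle point of this step stand? And what becomes of that number when the kind of energy changes?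

For the starting number, unless something else is named, an energy here is an electronic energy at ωB97M-V/def2-TZVP on geometries from B3LYP-D3(BJ)/def2-SVP in the gas phase, and a barrier is counted from the separated molecules. The saddle point then has a barrier of 20.6 kcal/mol in electronic energy above the separated molecules at ωB97M-V/def2-TZVP//B3LYP-D3(BJ)/def2-SVP in the gas phase.

With the zero-point energy included, the same saddle point has a barrier of 21.4 kcal/mol in electronic energy with zero-point energy above the separated molecules at ωB97M-V/def2-TZVP//B3LYP-D3(BJ)/def2-SVP in the gas phase. Going from electronic energy to electronic energy with zero-point energy at B3LYP-D3(BJ)/def2-SVP in the gas phase moves the barrier, counted from the separated molecules, by 0.8 kcal/mol, which counts as about the same. Enthalpy is the next kind, and here the calculation finds a barrier of 21.1 kcal/mol in enthalpy above the separated molecules at ωB97M-V/def2-TZVP//B3LYP-D3(BJ)/def2-SVP in the gas phase.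

The free energy of activation is the free energy of the saddle point minus that of the separated molecules, each taken at a chosen temperature and standard state. With the harmonic treatment, the saddle point has a barrier of 33.6 kcal/mol in free energy (harmonic, 1 atm) above the separated molecules at ωB97M-V/def2-TZVP//B3LYP-D3(BJ)/def2-SVP in the gas phase. Going from electronic energy to free energy (harmonic, 1 atm) at B3LYP-D3(BJ)/def2-SVP in the gas phase raises the barrier, counted from the separated molecules, by 12.9 kcal/mol. The treatment of the low modes is the next setting, and it brings a barrier of 34.6 kcal/mol in free energy (low modes after Grimme, 1 atm) above the separated molecules at ωB97M-V/def2-TZVP//B3LYP-D3(BJ)/def2-SVP in the gas phase. With the standard state changed, the two treatments stand at a barrier of 31.7 kcal/mol in free energy (harmonic, 1 M) above the separated molecules at ωB97M-V/def2-TZVP//B3LYP-D3(BJ)/def2-SVP in the gas phase and at a barrier of 32.7 kcal/mol in free energy (low modes after Grimme, 1 M) above the separated molecules at ωB97M-V/def2-TZVP//B3LYP-D3(BJ)/def2-SVP in the gas phase.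

Where does the step lead? It ends in `CC(C)[C@H]1C=C(C2CC2)OS1`. The calculation finds a -49.5 kcal/mol reaction energy in electronic energy between the minima at the two ends of the path at ωB97M-V/def2-TZVP//B3LYP-D3(BJ)/def2-SVP in the gas phase. The same minima give a -58.8 kcal/mol reaction energy in electronic energy between the minima at the two ends of the path at B3LYP-D3(BJ)/def2-SVP in the gas phase.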